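The bonds to be made and broken stand in the reaction as drawn, `COC(=O)O[CH:6]=[CH2:2].Clc1ccc([C:3](=[O:10])[O:5][OH:4])cc1>>COC(=O)O[C@H:6]1[CH2:2][O:4]1.Clc1ccc([C:3]([OH:10])=[O:5])cc1`: C2-O4, C6-O4 and H4-O10 form, while O4-H4 and O4-O5 break. O4 carries H4 in the peracid and ends bonded to both C2 and C6, and C6 bears the carbonate oxygen. H4 ends on O10, the carbonyl oxygen of the peracid. In the same step, C2-C6 drops to a single bond, C3-O10 drops to a single bond and O5-C3 rises to a double bond. The ring drawn in the product has three members. As drawn, from left to right, this step is an epoxidation of an alkene by a peracid (the Prilezhaev reaction).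

The saddle point of this step and the minima on both sides were optimised at B3LYP-D3(BJ)/def2-SVP in gas phase, and every other level here is a single point on those geometries. How high is the barrier at the geometry's own level? What does each of the other levels give for this one saddle point, and how far does each number lie from the first? Here the level is B3LYP-D3(BJ)/def2-SVP in the gas phase, energies are told in electronic energy and a barrier is measured from the separated molecules, save where something else is named.

The geometry's own level has a barrier of 15.4 kcal/mol at B3LYP-D3(BJ)/def2-SVP in the gas phase, in electronic energy, above the separated molecules. The first single point yields a barrier of 17.7 kcal/mol at B3LYP/6-31G(d)//B3LYP-D3(BJ)/def2-SVP in the gas phase, in electronic energy, above the separated molecules. The same basis set with another functional comes to a barrier of 28.4 kcal/mol at M06-2X/6-31G(d)//B3LYP-D3(BJ)/def2-SVP in the gas phase, in electronic energy, above the separated molecules. That functional in a second basis set yields a barrier of 30.9 kcal/mol at M06-2X/def2-TZVP//B3LYP-D3(BJ)/def2-SVP in the gas phase, in electronic energy, above the separated molecules. A third functional in that second basis set stands at a barrier of 20.6 kcal/mol at PBE0-D3(BJ)/def2-TZVP//B3LYP-D3(BJ)/def2-SVP in the gas phase, in electronic energy, above the separated molecules. The last single point shares its basis set with the geometry's own level and comes to a barrier of 25.3 kcal/mol at ωB97X-D/def2-SVP//B3LYP-D3(BJ)/def2-SVP in the gas phase, in electronic energy, above the separated molecules.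

Now the reaction energies, in the same order. The geometry's own level has a -49.1 kcal/mol reaction energy at B3LYP-D3(BJ)/def2-SVP in the gas phase, in electronic energy, between the separate, relaxed molecules of the two sides, and the first single point has a -47.8 kcal/mol reaction energy at B3LYP/6-31G(d)//B3LYP-D3(BJ)/def2-SVP in the gas phase, in electronic energy, between the separate, relaxed molecules of the two sides. The next two single points come to a -55.1 kcal/mol reaction energy at M06-2X/6-31G(d)//B3LYP-D3(BJ)/def2-SVP in the gas phase, in electronic energy, between the separate, relaxed molecules of the two sides and a -54.5 kcal/mol reaction energy at M06-2X/def2-TZVP//B3LYP-D3(BJ)/def2-SVP in the gas phase, in electronic energy, between the separate, relaxed molecules of the two sides. The remaining two stand at a -52.1 kcal/mol reaction energy at PBE0-D3(BJ)/def2-TZVP//B3LYP-D3(BJ)/def2-SVP in the gas phase, in electronic energy, between the separate, relaxed molecules of the two sides and a -55.2 kcal/mol reaction energy at ωB97X-D/def2-SVP//B3LYP-D3(BJ)/def2-SVP in the gas phase, in electronic energy, between the separate, relaxed molecules of the two sides.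

Each barrier can now be set against the one at the geometry's own level, again in the same order. For the first single point, from B3LYP-D3(BJ)/def2-SVP to B3LYP/6-31G(d)//B3LYP-D3(BJ)/def2-SVP the barrier, counted from the separated molecules, rises by 2.3 kcal/mol; both barriers are in electronic energy in the gas phase. With the next one, from B3LYP-D3(BJ)/def2-SVP to M06-2X/6-31G(d)//B3LYP-D3(BJ)/def2-SVP the barrier, counted from the separated molecules, rises by 13.0 kcal/mol; both barriers are in electronic energy in the gas phase. In the second basis set, from B3LYP-D3(BJ)/def2-SVP to M06-2X/def2-TZVP//B3LYP-D3(BJ)/def2-SVP the barrier, counted from the separated molecules, rises by 15.5 kcal/mol; both barriers are in electronic energy in the gas phase. For the third functional, from B3LYP-D3(BJ)/def2-SVP to PBE0-D3(BJ)/def2-TZVP//B3LYP-D3(BJ)/def2-SVP the barrier, counted from the separated molecules, rises by 5.2 kcal/mol; both barriers are in electronic energy in the gas phase. Finally, from B3LYP-D3(BJ)/def2-SVP to ωB97X-D/def2-SVP//B3LYP-D3(BJ)/def2-SVP the barrier, counted from the separated molecules, rises by 9.9 kcal/mol; both barriers are in electronic energy in the gas phase. Outside that comparison, ωB97M-V/def2-TZVP, which benchmarks usually find more accurate, gives this step a barrier of 27.0 kcal/mol on the same geometries.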